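`CC(=O)[C:3](C)=[N+:9]=[N-:8].N#C[C:6]#[C:7]C#N`

Two bonds have to be made: C3-C6 forms and N8-C7 forms. No bond breaks outright. The partners are the diazo compound `CC(=O)[C:3](C)=[N+:9]=[N-:8]` and the alkyne `N#C[C:6]#[C:7]C#N`, and the product is `CC(=O)[C@:3]1(C)[N:9]=[N:8][C:7](C#N)=[C:6]1C#N`.

What can be read off the drawings? In the diazo compound C3 carries an acetyl group and a methyl group and is joined to N9, which is joined to the terminal N8. In the alkyne C6 and C7 each carry a cyano group. In the product C3, N9, N8, C7 and C6 make up a ring of five atoms. The bond C3-N9 drops to a single bond. The bond C6-C7, drawn triple in the alkyne, is drawn double in the ring. At the transition state the reacting atoms form a ring of five atoms, with the acetyl carbonyl group s-cis to the reacting C3-N9 double bond.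

Three things are open. Where on the path does the transition state lie? How high is it? Do the bonds change in one go or in separate stages?

Two conventions are needed for reading the path. For the bonds, by bond order is meant the Wiberg bond order in the IAO basis. For the heights, energies are given in electronic energy at B3LYP-D3(BJ)/def2-SVP in the gas phase, unless something else is named, and a barrier is counted from the complex of the two partners.

Where do the two carbon ends and the terminal nitrogen stand on the climb? The things to look at are the two gaps that are to close and the bond order across each. In the calculation, at 24% of the stretch of the path in which the bonds change the electronic energy at B3LYP-D3(BJ)/def2-SVP in the gas phase is 13.3 kcal/mol above the complex of the two partners, with C3-C6 at 2.40 Å (bond order 0.16), N8-C7 at 2.44 Å (0.13).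

Where is the top? According to the computed path, the transition state comes at 40% of the stretch of the path in which the bonds change. In terms of the bonds themselves, judged by how far the bond changes have come, the transition state is early.

How high is that top? The path's own summit gives a barrier in electronic energy above the complex of the two partners at B3LYP-D3(BJ)/def2-SVP in the gas phase that comes to 16.0 kcal/mol. A single-point energy on the same geometries yields a barrier in electronic energy above the complex of the two partners at ωB97M-V/def2-TZVP//B3LYP-D3(BJ)/def2-SVP in the gas phase that comes to 15.6 kcal/mol.

Is there a pause anywhere between the two ring closures? Along the path the bonds change in one stage. For each new bond the midpoint of its change can be located. For the carbon-carbon bond, C3-C6 is half changed at 51% of the stretch of the path in which the bonds change. For the nitrogen-carbon bond, N8-C7 is half changed at 62% of that stretch.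

What does the ring look like on the product side of the summit? Again the two new bonds and the energy are the things to look at. There, at 76% of the stretch of the path in which the bonds change the electronic energy at B3LYP-D3(BJ)/def2-SVP in the gas phase is 4.5 kcal/mol below the complex of the two partners, with C3-C6 at 1.70 Å (bond order 0.83), N8-C7 at 1.87 Å (0.70).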